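When a five-membered ring ketone gives up its carbonyl carbon as carbon monoxide, and the diene left behind can be Z or E, what separates the two transition states?

Begin with the structure you are given, `CC(C)(C)[C:3]1=[CH:4][C@@H:2](C)[C:6](=[O:7])[CH2:9]1`. Walk round the ring: C2 carries the methyl group, C4 and C3 are joined by the double bond, C3 carries the tert-butyl group, C9 is the methylene, and C6 is the carbonyl carbon with O7 on it. What has to happen? C6 sits between C2 and C9, and it can leave only if both of those bonds go. So two bonds break, C2-C6 and C9-C6, and C6 departs with O7 as `[C-]#[O+]`. The ring carbons left behind reorganise: C2-C4 rises to a double bond, C3-C9 rises to a double bond, and C4-C3 drops to a single bond, while in the departing carbon monoxide C6-O7 rises to a triple bond. You can see all of this in `CC(C)(C)[C:3]1=[CH:4][C@@H:2](C)[C:6](=[O:7])[CH2:9]1>>CC(C)(C)[C:3](/[CH:4]=[CH:2]\C)=[CH2:9].[C-:6]#[O+:7]`.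

Where is the fork, then? Both paths make and break the same bonds, and they go by different names. The double bond between C2 and C4 carries the methyl group at one end and the C3 side at the other, and it can come out as the Z-alkene, `C=C(/C=C\C)C(C)(C)C`, or as the E-alkene, `C=C(/C=C/C)C(C)(C)C`. That leaves two open questions for you. At which bond do the two transition states part? And what barrier does each path have?

One convention for what comes next: charges are IAO charges and bond orders are Wiberg bond orders in the IAO basis, at B3LYP-D3(BJ)/def2-SVP.

Take the Z-alkene path. Its optimised saddle point has 2.13 Å for C2-C6 and 2.18 Å for C9-C6 at the Z-alkene transition state. Now the E-alkene path, where the optimised structure has 2.15 Å for C2-C6 and 2.09 Å for C9-C6 at the E-alkene transition state. How do those two bonds stand against each other on this path? At the E-alkene transition state, C2-C6 and C9-C6 are about equally far along.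

Now put the two saddle points side by side. In the calculation, the two paths are about the same in the C2-C6 distance, the charge on C2, the charge on C9 and the charge on C6, all at the transition state. What differs? C9-C6 at the Z-alkene transition state, 2.18 Å, is longer than that bond at the E-alkene transition state, 2.09 Å. And where does each saddle point stand along its own path? The Z-alkene transition state is late, and the E-alkene transition state is central.

Time for energies. Energies are given in electronic energy at ωB97M-V/def2-TZVP//B3LYP-D3(BJ)/def2-SVP in the gas phase, unless something else is named, and a barrier is counted from the reactant at its lowest located minimum. What barriers do the two paths have? From the Z-alkene path to the E-alkene path the barrier in electronic energy above the reactant at its lowest located minimum at ωB97M-V/def2-TZVP//B3LYP-D3(BJ)/def2-SVP in the gas phase goes down by 5.6 kcal/mol, from 62.1 kcal/mol to 56.5 kcal/mol. The verdict from these numbers is short: the E-alkene path is favoured over the Z-alkene path, of the paths computed.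

The functional used for the geometries gives its own pair of barriers: the barrier in electronic energy above the reactant at its lowest located minimum at B3LYP-D3(BJ)/def2-SVP in the gas phase on the E-alkene path, 53.5 kcal/mol, is lower than that on the Z-alkene path, 58.6 kcal/mol. And the two ends of the reaction, with the molecules relaxed and apart? The reaction energy in electronic energy between the separate, relaxed molecules of the two sides at ωB97M-V/def2-TZVP//B3LYP-D3(BJ)/def2-SVP in the gas phase on the Z-alkene path, 28.2 kcal/mol, and that on the E-alkene path, 27.2 kcal/mol, are about the same.

Now back to the question from the start: does the C9-C6 distance at the transition state go along with the barrier?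

In this pair the lower barrier in electronic energy above the reactant at its lowest located minimum at ωB97M-V/def2-TZVP//B3LYP-D3(BJ)/def2-SVP in the gas phase goes with the shorter C9-C6 distance at the transition state.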